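How high is the barrier when one aromatic ring turns against another? Before you look for any energy, look at the drawings.

Here is compound P: `CCOC(=O)c1c[n:5][n:7](-[c:1]2[n:4](C)c(=O)c(C#N)c(-c3ccco3)[n:6]2)[c:3]1[NH2:2]`. And here is compound Q: `O=C(Nc1ccc2ccccc2n1)c1n[n:8][n:14](-[c:9]2[cH:15]ccc[c:16]2[F:11])[c:13]1[CH3:10]`.

Each shows the passage of two linked aromatic rings through one plane. Every value you meet below has one origin. A neural network potential named OrbMol v2 supplied energies and structures.

Take first what is alike at the moving part: in both drawings the axis runs from a ring nitrogen of a five-membered aromatic ring to a ring carbon of a six-membered aromatic ring. Now take what differs there. In compound P the five-membered ring holds two nitrogens, and the six-membered ring holds two nitrogens as well as a ring carbonyl. In compound Q the five-membered ring holds three nitrogens, and the six-membered ring is a benzene ring.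

Stay with compound P, whose axis is N7-C1. Further out, its five-membered ring carries an ethyl ester on the carbon next to C3, and its six-membered ring carries a cyano group and a furan ring. What stands at the edges of that axis? Of the four atoms beside the axis of compound P, C3 bears an amino group, N5 is bare, N4 bears a methyl group and N6 is bare. What meets what when the two rings line up? In the flat form of compound P C3 lines up with N6, and N5 with N4. The twist of one ring against the other of compound P moves from about 35° through 4° at the saddle point to about 35°. Read the label H2 as one of the amino hydrogens. At the saddle point, where C3 of compound P meets N6, H2···N6 is down to 2.00 Å. What does the passage cost? Gas-phase electronic energy is meant, counted from the first minimum. The computation finds a climb of 3.3 kcal/mol to the saddle point for compound P. A single starting conformer stands behind each barrier. The end minus the start of compound P is 0.1 kcal/mol, too little to call one the lower. The potential approximates ωB97M-V with def2-TZVPD.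

Now go to compound Q, whose axis is N14-C9. Its five-membered ring carries an amide on the carbon next to C13, and the amide nitrogen joins a quinoline, a fused pair of six-membered rings with one ring nitrogen. Who flanks the bond here? Next to the axis of compound Q, N8 is bare, C13 bears a methyl group, C15 bears a hydrogen and C16 bears a fluorine. And which neighbours face each other in passing? In the flat form of compound Q C13 lines up with C15, and N8 with C16. At the saddle point the angle between the two ring planes of compound Q comes to 0°; it is about 55° in the first minimum and about 55° in the second minimum. The torsion angle C13-N14-C9-C16 of compound Q measures 180° at the saddle point. Read the labels with care: H10 is one of the methyl hydrogens, H15 sits on C15, and F11 sits on C16. Where C13 of compound Q passes C15, H10···H15 closes to 2.06 Å at the saddle point. At the transition state, where N8 of compound Q meets C16, N8···F11 is down to 2.56 Å. N14-C9 of compound Q moves from 1.42 Å through 1.43 Å at the saddle to 1.42 Å. The angle C13-N14-C9 of compound Q goes from 129° in the first minimum to 131° at the saddle and to 129° in the second minimum. The same reckoning gives a climb of 9.1 kcal/mol to the saddle point for compound Q. The end of compound Q lies at 0.0 kcal/mol against the start, which counts as level.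

Lay the two results side by side. Which pair of rings pays the dearer passage? Compound Q has the higher barrier, 5.8 kcal/mol above that of compound P. Keep the far ends of the drawings in view: the ethyl ester and the furan ring in one, the quinoline in the other. The molecules differ in more than the groups beside the axis. A last word on the search itself. One transition state was computed in each molecule, and others may exist.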